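As drawn, `CC[C:2]#[N+:6][N-:3]C.C[C:9]#[C:8]Br>>CC[c:2]1[n:6][n:3](C)[c:9](C)[c:8]1Br` carries an ethyl group on C2 and a methyl group on N3 of the nitrile imine, and a methyl group on C9 and a bromine atom on C8 of the alkyne.

The step drawn here, read from left to right, is a 1,3-dipolar cycloaddition of a nitrile imine to an alkyne.

In the nitrile imine `CC[C:2]#[N+:6][N-:3]C`, C2 is triply bonded to N6, which bears the formal positive charge, and N6 is singly bonded to N3, which bears the formal negative charge. The alkyne `C[C:9]#[C:8]Br` has its triple bond between C8 and C9. Two bonds form between the molecules: C2-C8 joins the carbon end of the nitrile imine to the bromine-bearing alkyne carbon, and N3-C9 joins the nitrogen end to the methyl-bearing alkyne carbon. The product `CC[c:2]1[n:6][n:3](C)[c:9](C)[c:8]1Br` holds a new five-membered ring of C2, N6, N3, C9 and C8, with the two formal charges gone, and C2-N6 and C8-C9, triple as drawn in the reactants, are now bonds of that ring.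

Electronic energies in the gas phase, barriers from the separated molecules; both levels on geometries from B3LYP-D3(BJ)/def2-SVP. The barrier of this step: 11.6 kcal/mol at B3LYP/def2-SVP; 3.8 kcal/mol at B3LYP-D3(BJ)/def2-SVP; the move, -7.8 kcal/mol. The 112 steps of its class computed alike show -6.0 kcal/mol in the median for that change, eight of ten between -7.6 kcal/mol and -4.8 kcal/mol: this step lies under the lower end of that span. Take the barrier at B3LYP/def2-SVP of a next step computed alike and add the median of its class; the barrier at B3LYP-D3(BJ)/def2-SVP should lie within 1.6 kcal/mol of that: in the class itself that held for eight of ten or more of the steps. This step's own barriers, 11.6 kcal/mol at B3LYP/def2-SVP and 3.8 kcal/mol at B3LYP-D3(BJ)/def2-SVP, differ by 7.8 kcal/mol; with the median added the sum reads 5.6 kcal/mol and misses by 1.8 kcal/mol: outside the allowance. This step belongs to the 112 steps counted.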